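`Oc1c([C@@H:2](c2cccs2)[CH:3]2[CH2:5][CH2:1][O:4][CH2:7][CH2:6]2)ccc2cccnc12`

We begin with three ring systems on the board: a quinoline, a thiophene and a saturated six-membered ring holding one oxygen, and a single carbon, C2, ties all of them together. Here it is: `Oc1c([C@@H:2](c2cccs2)[CH:3]2[CH2:5][CH2:1][O:4][CH2:7][CH2:6]2)ccc2cccnc12`. On the quinoline, the hydroxyl sits on the carbon between the one that bears C2 and the fusion carbon that bears the nitrogen. We trace the moving part around the saturated ring, C6-C7-O4-C1-C5-C3, and complete the loop through the bond from C3 back to C6, with O4 across from C3 and C2 hanging from C3. The step is a tetrahydropyran ring leaving its chair. We mark those atoms in colour and leave the quinoline and the thiophene in black. Behind both energies and geometries stands the neural network potential OrbMol v2. Before those results go up, we write down what a forecast made from the drawing alone said.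

The forecaster saw the drawing and the motion and reasoned from the parent ring, with O4 directly across from C3 and the lone substituent as far from the oxygen as it could be. The chair to twist-boat cost was taken to lie a little below that of cyclohexane, because the shorter carbon-oxygen bonds and the missing hydrogens on O4 removed some eclipsing. C2, laden with a thiophene and a hydroxyquinoline, was very bulky, but it began equatorial and the twist-boat could keep it pointing outward, so no large axial penalty was anticipated. Its rotamer about C3-C2 was thought likely to adjust as the hydrogens on C5 and C6 moved past the aromatic rings, adding a little to the barrier, and part of that was thought to be repaid by relaxed contacts and better dispersion with the flattened ring. The hydroxyl was judged a spectator, locked in its internal hydrogen bond to the quinoline nitrogen and unable to reach O4, while the thiophene and quinoline were taken to stay roughly in place. The forecast therefore landed near the parent ring, with the barrier slightly raised by the crowding at C3.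

We now put the calculation beside that reasoning. From the chair the ring passes to a twist-boat. The chair is the one in which C2 on C3 is equatorial. We sketch the three points of the path in a row: in the chair, at the top of the barrier, in the twist-boat. The total pucker of the ring moves from 0.56 Å through 0.59 Å at the top of the barrier to 0.78 Å. The scale is gas-phase electronic energy, from the starting form, if nothing else is said. The ring passes through a saddle point 10.2 kcal/mol above the start in electronic energy, and we write a free energy barrier of 9.8 kcal/mol at 298 K (Grimme's treatment of low modes) beside it. The path began from a single initial conformer. For the barrier in electronic energy the forecast was 10.8 kcal/mol, 0.6 kcal/mol too high. The potential stands in for ωB97M-V with def2-TZVPD. The second minimum sits 5.1 kcal/mol above the first in electronic energy. In free energy at 298 K the end lies at 5.1 kcal/mol against the start. From the twist-boat, we read a return barrier of 5.1 kcal/mol in electronic energy off the board. The guess for the end minus the start in electronic energy, 5.6 kcal/mol, was 0.5 kcal/mol too high. The step stops short of the inverted chair, which was not computed.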